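The bonds to be made and broken can be read off `CC(C)[C:8]#[N+:6][N-:5][C:2](C)=[C:3](C)[CH3:7]>>CC(C)/[CH:8]=[N:6]/[N:5]=[C:2](/C)[C:3](C)=[CH2:7]`: H7-C8 forms and H7-C7 breaks. The step drawn here, read from left to right, is a [1,6] shift of hydrogen from a methyl group, cis to the dipole on the far carbon of the vinyl group, to the nitrile carbon of an N-vinyl nitrile imine, giving an azine. This shift is one of two rival steps of this nitrile imine, and this calculation does not show it to beat the other, ring closure to a 4H-pyrazole.

What else has to change when that hydrogen moves? C7 is one of two methyl groups on C3, and C3 is double-bonded to C2, which carries one methyl group and is joined to N5. At the other end of the chain, C8 carries the isopropyl group and a triple bond to N6. The drawing places the formal positive charge on N6 and the formal negative charge on N5. The hydrogen has to cross the chain C7, C3, C2, N5, N6, C8. In the drawn product, C7-C3 rises to a double bond, C3-C2 drops to a single bond, C2-N5 rises to a double bond and N6-C8 drops to a double bond.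

That drawing leaves the path open. Where does the hydrogen stand at the saddle point, and do its two bonds keep pace? The optimised structure has H7-C8 at 1.39 Å and H7-C7 at 1.33 Å at the transition state. For scale, the ends of the path have H7-C7 measuring 1.11 Å at the reactant end of the path and H7-C8 measuring 1.11 Å at the product end of the path.

How far has each bond come? By bond order is meant the Wiberg bond order in the IAO basis, by charge the IAO charge, at B3LYP-D3(BJ)/def2-SVP. The calculation finds H7-C8 with a bond order of 0.41 at the transition state and H7-C7 with a bond order of 0.51. Here H7-C8 has made 44% of its change in bond order, and H7-C7 has made 47% of its change in bond order. Put as a comparison, at the transition state, H7-C7 and H7-C8 are about equally far along. The same structure has a synchronicity of 0.98 at the transition state.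

And the atoms between the two carbons? The carbon part of the chain has C7-C3 with a bond order of 1.28 at the transition state, C3-C2 with a bond order of 1.45 and C2-N5 with a bond order of 1.31. The nitrogen end has N6-C8 with a bond order of 1.98 and N5-N6 with a bond order of 1.36.

Does the hydrogen change its charge on the way across? The computed values are a charge of 0.13 e on H7 at the reactant end of the path and a charge of 0.12 e on H7 at the transition state.

Where does the saddle point lie between the two ends? This is a central transition state, and along the path the bonds change in one stage.

Only then comes the cost. The setting, unless another is named: electronic energy with zero-point energy, ωB97M-V/def2-TZVP//B3LYP-D3(BJ)/def2-SVP, the gas phase, with a barrier measured from the minimum at the reactant end of the path. How high is the climb, and how firmly can it be stated? Across the methods, one set of structures, the saddle point and the minima on both sides as optimised at B3LYP-D3(BJ)/def2-SVP, gives a barrier in electronic energy with zero-point energy above the minimum at the reactant end of the path in the gas phase of 16.3 kcal/mol at B3LYP-D3(BJ)/def2-SVP, 17.6 kcal/mol at B3LYP/6-31G(d), 17.4 kcal/mol at B3LYP-D3(BJ)/def2-TZVP, 16.0 kcal/mol at PBE0-D3(BJ)/def2-TZVP and 19.3 kcal/mol at ωB97M-V/def2-TZVP.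

Does a continuum medium alter the picture? For one such medium, the barrier, counted from the reactant at its lowest located minimum, moves by 0.1 kcal/mol on the way from the gas phase into the SMD (solvation model based on density) continuum model of acetonitrile, at B3LYP-D3(BJ)/def2-SVP, in electronic energy: the two values count as about the same.

Where does the step end? The path closes with a -30.1 kcal/mol reaction energy at ωB97M-V/def2-TZVP//B3LYP-D3(BJ)/def2-SVP in the gas phase, in electronic energy with zero-point energy, between the minima at the two ends of the path.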